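Here is today's step, so read the structures with me: `C[C:3]#[N+:7][C-:1](c1ccncc1)[CH:6]=[CH2:9]>>C[C:3]1=[N:7][C:1](c2ccncc2)=[CH:6][CH2:9]1`.

The step drawn here, read from left to right, is a 1,5-electrocyclisation of a C-vinyl nitrile ylide.

What sits on the reacting atoms? Start at C3: it carries a methyl group, and its only other neighbour is N7, to which it is drawn with a triple bond. N7 bears the formal plus charge and has two neighbours, C3 and C1. And C1? It bears the formal minus charge, and besides N7 it carries two groups: a pyridine ring, joined through the ring carbon para to the ring nitrogen, and the vinyl group. That vinyl group is made of C6, with one hydrogen, and C9, a methylene end with two hydrogens, and the two are drawn with a double bond between them. Read along the open chain and you pass C3, N7, C1, C6 and C9, with C3 and C9 at its two ends.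

Which bonds change, then? Take the new one: C3-C9 forms, between the carbon that carries the methyl group and the methylene end. That is the one bond the drawing asks you to form. What happens to the triple bond? C3-N7 is drawn triple in the reactant and double in the product. Along the vinyl part, C6-C9 drops to a single bond, and C1-C6 rises to a double bond.

What is new in the product? It has a five-membered ring of one nitrogen and four carbons, with no formal charges, and the methyl group and the pyridine ring are its two substituents.

In this class one molecule passes through the saddle point; level, geometries and harmonic frequencies: B3LYP-D3(BJ)/def2-SVP; an ideal gas, 298.15 K, 1 atm; barriers count from the reactant at its lowest located minimum. A Gibbs free energy of activation adds to the electronic barrier the changes in zero-point energy, thermal enthalpy and, times minus the temperature, entropy. In electronic energy 11.8 kcal/mol, in free energy 12.8 kcal/mol: this reaction's correction comes to +1.0 kcal/mol. By itself the entropy term is +2.2 kcal/mol: on one molecule's way to the saddle point, translation and nearly all rotation stay as they were. Over 66 counted reactions of the class: a median of +0.7 kcal/mol, -0.2 kcal/mol to +1.0 kcal/mol for four in five; here it lies at the upper end of that range. A margin of 0.9 kcal/mol around the electronic barrier plus 0.7 kcal/mol took in at least four in five of these reactions: keep it for a further reaction. This reaction's own sum, 12.5 kcal/mol, misses the computed 12.8 kcal/mol by 0.3 kcal/mol: inside the margin.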